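`C[C@@H:9]1[C:5](=O)[CH:2]=[C:6]1c1ncco1>>C/[CH:9]=[C:6](/c1ncco1)[CH:2]=[C:5]=O`

`C[C@@H:9]1[C:5](=O)[CH:2]=[C:6]1c1c(F)c(F)c(F)c(F)c1F>>C/[CH:9]=[C:6](/c1c(F)c(F)c(F)c(F)c1F)[CH:2]=[C:5]=O`

Each of the two reactions drawn here, read from left to right, is an electrocyclic ring opening of a cyclobutenone to a vinylketene.

The ketone, the methyl group and the ring hydrogen are common to both reactants: the oxazol-2-yl member and the pentafluorophenyl member each start from a cyclobutenone, with a four-membered ring made of carbon alone. Going round that ring, C9 carries the methyl group and a hydrogen, C5 is the carbonyl carbon, C2 carries a hydrogen, and C6 closes the ring by its bond to C9. The ring double bond lies between C2 and C6.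

In both members, C5-C9 breaks and the ring opens. C5-C2 rises to a double bond, C6-C9 rises to a double bond, and C2-C6 drops to a single bond.

The one group that differs stands on C6. In the oxazol-2-yl member it is a ring of five atoms, among them one oxygen and one nitrogen, attached through the carbon between those two. In the pentafluorophenyl member it is a benzene ring attached through one carbon, with fluorine on each of the remaining five. C6 belongs to C6-C9 and to C2-C6; it is no end of C5-C9, but it is bonded to C9.

Each product is an open-chain vinylketene. Its chain runs from the methyl group through C9, C6 and C2 to C5, which keeps its oxygen as part of the ketene, and the varied group remains on C6.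

No structure is optimised anew for either level: the geometries are those of B3LYP-D3(BJ)/def2-SVP; either member's barrier starts from the reactant at its lowest located minimum; the barriers are given in electronic energy, in the gas phase; two barriers that lie 1.0 kcal/mol or less apart count as too close to call.

For the oxazol-2-yl member the barrier at B3LYP/def2-SVP is 29.8 kcal/mol, for the pentafluorophenyl member it is 31.3 kcal/mol; the gap is 1.5 kcal/mol, and the lower barrier is the oxazol-2-yl member's.

The oxazol-2-yl member comes to a barrier of 29.3 kcal/mol at B3LYP-D3(BJ)/def2-SVP, the pentafluorophenyl member to one of 30.7 kcal/mol, a gap of 1.4 kcal/mol with the oxazol-2-yl member as the lower.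

Set against B3LYP/def2-SVP, B3LYP-D3(BJ)/def2-SVP moves the oxazol-2-yl member's barrier by -0.5 kcal/mol and the pentafluorophenyl member's by -0.6 kcal/mol; taken as the pentafluorophenyl member's barrier less the oxazol-2-yl member's, the gap is +1.5 kcal/mol at B3LYP/def2-SVP and +1.4 kcal/mol at B3LYP-D3(BJ)/def2-SVP, a move of 0.1 kcal/mol.

Over 350 counted pairs, made of 307 reactions of this class, the same change of level moves a barrier by 0.6 kcal/mol in the median and a pair's gap by 0.3 kcal/mol, sizes without sign; eight of ten gaps move by 0.7 kcal/mol or less; where the gap is called at B3LYP/def2-SVP, in 221 pairs, the order holds at B3LYP-D3(BJ)/def2-SVP in 211, turns in none and is too close to call in 10; this pair is among those counted.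

If a further pair of this class is in question, the gap at B3LYP-D3(BJ)/def2-SVP is usually found within 0.7 kcal/mol of the gap at B3LYP/def2-SVP; a single barrier is another matter: its median move, 0.6 kcal/mol, is at least twice the gap's, 0.3 kcal/mol; what is counted is what the change of level does to a pair's gap, not the error of either level.

The gap of this pair moves by 0.1 kcal/mol, which lies within the 0.7 kcal/mol that covers eight cases of ten; the order of the two holds, with the oxazol-2-yl member the lower at B3LYP/def2-SVP as at B3LYP-D3(BJ)/def2-SVP.

How often such an estimate holds was counted on some computed cases of the class; for further cases it may hold less often.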